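`F[C:3]1=[CH:11][CH2:4][CH:9]=[CH:7][CH2:1]1>>F[c:3]1[cH:11][cH:4][cH:9][cH:7][cH:1]1.[H][H]`

`Fc1ccccc1[C:3]1=[CH:11][CH2:4][CH:9]=[CH:7][CH2:1]1>>Fc1ccccc1-[c:3]1[cH:11][cH:4][cH:9][cH:7][cH:1]1.[H][H]`

Read from left to right, both reactions drawn here are of one class: each is a loss of dihydrogen from a cyclohexa-1,4-diene to an arene.

One change separates the two structures: C3 carries a fluorine atom in the fluoro member and a 2-fluorophenyl ring in the 2-fluorophenyl member. In that ring the fluorine stands on the carbon adjacent to the one bonded to C3. The rest of the drawing is the same six-membered ring in both. Ring walk, for later: C3, C11, C4, C9, C7, C1, then back to C3. Drawn double are C11-C3 and C7-C9. The two methylene carbons between them, C4 and C1, lie opposite each other in the ring. C4 bears H4 and C1 bears H1, and each keeps its other hydrogen.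

In both members H4-C4 breaks, C1-H1 breaks, and the new bond H4-H1 forms. The ring bonds C4-C11, C4-C9, C3-C1 and C1-C7 gain double-bond character. The changed group stands on C3, directly next to C1, and no bond to that group forms or breaks. C4 lies two ring bonds from C3, through C11. Each member gives dihydrogen. The other product is fluorobenzene from the fluoro member, and from the 2-fluorophenyl member a biphenyl that keeps its fluorine.

Both members' barriers are counted from the reactant at its lowest located minimum; no lower barrier is named where the two lie within 1.0 kcal/mol; all barriers here come from one level, B3LYP-D3(BJ)/def2-SVP, in the gas phase; both kinds of energy rest on the geometries computed at B3LYP-D3(BJ)/def2-SVP, and the harmonic frequencies are computed there too; for the free energies every molecule counts as an ideal gas at 1 atm and 298.15 K.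

In electronic energy, the fluoro member has a barrier of 50.2 kcal/mol and the 2-fluorophenyl member one of 45.9 kcal/mol; between the two lies a gap of 4.3 kcal/mol, the 2-fluorophenyl member being the lower.

In free energy the barrier is 46.1 kcal/mol for the fluoro member and 42.2 kcal/mol for the 2-fluorophenyl member; the gap is 3.9 kcal/mol, and the lower barrier is the 2-fluorophenyl member's.

With the change of the kind of energy the fluoro member's barrier moves by -4.1 kcal/mol and the 2-fluorophenyl member's by -3.7 kcal/mol; the 2-fluorophenyl member's barrier less the fluoro member's makes a gap of -4.3 kcal/mol before the change and of -3.9 kcal/mol after, a move of 0.4 kcal/mol.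

Across 107 counted pairs of 71 reactions in this class, 4.0 kcal/mol is the median size of a barrier's move and 0.2 kcal/mol that of a gap's; eight of ten gaps move by 0.7 kcal/mol or less; 45 of the pairs have a gap that is called in electronic energy: in free energy the order is kept in 43 of these, turned round in none and too close to call in 2; this pair is one of those counted.

Turning to a further pair of the class, the gap in electronic energy carries over to free energy as it is, within 0.7 kcal/mol in eight cases of ten; the barriers themselves move at least twice as far: 4.0 kcal/mol in the median against 0.2 kcal/mol; none of these numbers says how accurate the harmonic treatment is.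

Worked on this pair: a move of 0.4 kcal/mol, within the allowance of 0.7 kcal/mol; the order of the two holds, with the 2-fluorophenyl member the lower in electronic energy as in free energy.

How often such an estimate holds was counted on some computed cases of the class; for further cases it may hold less often.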